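Two bonds have to be made in `CCC(=O)[N-:8][N+:5](C)=[CH2:1].C[C:2]#[C:7]CO>>CCC(=O)[N:8]1[N:5](C)[CH2:1][C:2](C)=[C:7]1CO`: C1-C2 and N8-C7. The step drawn here, read from left to right, is a 1,3-dipolar cycloaddition of an azomethine imine to an alkyne. The azomethine imine reacts through the chain C1, N5, N8. C1 is a methylene carbon with two hydrogens, double-bonded to N5. N5 carries a methyl group and the formal positive charge, and a single bond joins it to N8. N8 carries the formal negative charge and a propanoyl group, attached through its carbonyl carbon. The alkyne has its triple bond between C2 and C7; C2 bears a methyl group and C7 bears a hydroxymethyl group. C1-N5 drops to a single bond, and the C2-C7 triple bond drops to a double bond. The product has a new five-membered ring of N8, N5, C1, C2 and C7, and neither nitrogen carries a formal charge. C1 is now a ring methylene between N5 and C2, C2 bears its methyl group on the ring double bond, and C7 bears the hydroxymethyl group and N8. B3LYP-D3(BJ)/def2-SVP for energies, geometries and harmonic frequencies alike, ideal gases at 298.15 K and 1 atm each; in this class two molecules meet at the saddle point, and barriers count from the separated molecules. Zero-point energy, thermal enthalpy and entropy all change on the way up; the first two changes, and minus the temperature times the third, make the electronic barrier a free energy of activation. For this step the calculation gives 5.4 kcal/mol in electronic energy and 22.2 kcal/mol in free energy: its correction is +16.8 kcal/mol. Taken alone the entropy term amounts to +16.0 kcal/mol; joining two freely moving molecules into one unit at the saddle point trades translation and rotation for vibration. Over 65 counted steps of the class: a median correction of +13.2 kcal/mol, +11.8 kcal/mol to +15.0 kcal/mol for four in five; this step's correction lies over that range. On a further step of the class add 13.2 kcal/mol to the electronic barrier and keep a margin of 1.8 kcal/mol: that held in at least four of five counted steps. 5.4 kcal/mol plus 13.2 kcal/mol makes 18.6 kcal/mol; computed: 22.2 kcal/mol; the gap, 3.6 kcal/mol, lies outside the margin.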